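Start with the drawing, cyclopropyl member: `C/[N:6]=[N+:8](\C)[N-:4]C1CC1.C[CH:5]=[CH2:1]>>C[N:6]1[N:8](C)[N:4](C2CC2)[C@@H:5](C)[CH2:1]1`. The dipole is a chain of three nitrogens. N6 and N8 each carry a methyl group, N8 is the middle atom with the formal plus charge, and N4 has the formal minus charge and the cyclopropyl group. Propene brings C5, which bears its methyl group, and the methylene end C1. Two bonds form, N6-C1 and N4-C5, and a five-membered ring closes. N6-N8 drops to a single bond, and C1-C5 drops to a single bond. The other member swaps the cyclopropyl group for a trifluoroacetyl group, giving `C/[N:6]=[N+:8](\C)[N-:4]C(=O)C(F)(F)F`. That one change sits directly on N4, an atom that gains a bond.

The forecaster reasoned that cyclopropyl would leave N4 electron-rich and the dipole high in energy. It thought a simple alkene like propene should add fast to such a dipole. The forecaster expected the trifluoroacetyl carbonyl to draw the N4 lone pair into amide-like delocalization and steady the starting dipole. It reasoned that this gain would be given up as N4 bends toward C5. The forecaster expected the cyclopropyl member to have the clearly lower barrier, and it guessed a definite size for the gap.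

Here the level is ωB97M-V/def2-TZVP//B3LYP-D3(BJ)/def2-SVP in the gas phase, energies are told in electronic energy and a barrier is measured from the separated molecules, save where something else is named. The members are compared by their endo transition states, and the exo ones are left out. By the calculation, the blind forecast that the cyclopropyl member would have the lower barrier does not hold: the barrier in electronic energy above the separated molecules at ωB97M-V/def2-TZVP//B3LYP-D3(BJ)/def2-SVP in the gas phase for the cyclopropyl member, 17.8 kcal/mol, is higher than that for the trifluoroacetyl member, 12.1 kcal/mol. On the size of the gap, the blind forecast of 4.0 kcal/mol for the gap by which the cyclopropyl member would lie below the other, both barriers taken in electronic energy above the separated molecules at ωB97M-V/def2-TZVP//B3LYP-D3(BJ)/def2-SVP in the gas phase, came out 9.7 kcal/mol too large. In the computed pair, the barrier in electronic energy above the separated molecules at ωB97M-V/def2-TZVP//B3LYP-D3(BJ)/def2-SVP in the gas phase of the cyclopropyl member lies 5.7 kcal/mol above that of the trifluoroacetyl member.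

Now the two transition states, one bond at a time. Charges are IAO charges and bond orders are Wiberg bond orders in the IAO basis, at B3LYP-D3(BJ)/def2-SVP. The swapped group sits on N4. The bond to ask about is N4-C5, then N6-C1 at the other end of the dipole. N6-C1 at the transition state of the cyclopropyl member, 2.09 Å, is shorter than N4-C5, 2.15 Å, and N6-C1 and N4-C5 are about equally far along at the transition state of the cyclopropyl member. The transition state of the cyclopropyl member is central. N6-C1 at the transition state of the trifluoroacetyl member, 2.11 Å, is shorter than N4-C5, 2.18 Å, and the transition state of the trifluoroacetyl member is early. Across the pair, the two members are about the same in the N6-C1 distance, the N4-C5 distance, the charge on N4 and the charge on C1, all at the transition state.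

As for where the step ends, the reaction energy in electronic energy between the separate, relaxed molecules of the two sides at ωB97M-V/def2-TZVP//B3LYP-D3(BJ)/def2-SVP in the gas phase for the cyclopropyl member, -38.5 kcal/mol, is higher than that for the trifluoroacetyl member, -50.6 kcal/mol.

Outside that group of matching quantities stand the charges on C5 and N6. On the alkene carbon, the charge on C5 at the transition state of the cyclopropyl member, -0.12 e, is more negative than that at the transition state of the trifluoroacetyl member, -0.08 e. On the nitrogen at the far end of the chain from N4, the charge on N6 at the transition state of the cyclopropyl member, -0.24 e, is more negative than that at the transition state of the trifluoroacetyl member, -0.19 e.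

Does the charge on N6 at the transition state go along with the barrier in this pair?

In this pair the lower barrier in electronic energy above the separated molecules at ωB97M-V/def2-TZVP//B3LYP-D3(BJ)/def2-SVP in the gas phase goes with the less negative charge on N6 at the transition state.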